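What does it take to run `c1cc([C:7]2=[CH:5][C@@H:6]3CC[C@H:8]2[C:9]3=[O:2])ccn1>>[O+:2]#[C-:9].c1cc([C:7]2=[CH:8]CC[CH:6]=[CH:5]2)ccn1`, and how high is the barrier?

Start with the bonds. C6-C9 and C8-C9 break, and no new bond forms anywhere in this step. C6-C5 rises to a double bond, C7-C8 rises to a double bond, and C5-C7 drops to a single bond. C9-O2 rises to a triple bond, and that carbon and its oxygen leave as carbon monoxide, `[C-]#[O+]`.

Now look at the reactant as drawn, `[O:2]=[C:9]1[C@@H:8]2CC[C@H:6]1[CH:5]=[C:7]2c1ccncc1`, and take it slowly. C9 is a ketone carbon, and it is also a one-atom bridge: it is bonded to C6 and C8, the two bridgehead carbons. Two links run between those bridgeheads. One is a pair of unlabelled methylene carbons. The other is C5 and C7, joined by the double bond of the alkene. Walk around the outside: C5, C6, the two methylene carbons, C8 and C7 make a six-membered ring, and C9 spans that ring from C6 to C8. C5 carries one hydrogen. C7 carries a six-membered ring that holds one nitrogen, attached through the ring carbon opposite that nitrogen.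

Take C9 away and see what remains. The six-membered ring stays, and the bridge is gone, which leaves one carbocycle in place of the bridged pair of rings. Each bridgehead has a neighbour from the old double bond: C6 stands next to C5, and C8 stands next to C7. The organic part of the product is the cyclohexadiene `[CH:6]1=[CH:5][C:7](c2ccncc2)=[CH:8]CC1`, whose two double bonds share no atom and are linked by C5-C7. C6 and C8 each keep their one hydrogen, and the nitrogen-bearing ring is at C7, an inner carbon of the diene.

No structure was relaxed in a solvent: each number there rests on single points at the gas-phase geometries and is set against the gas phase; energies are electronic, at B3LYP-D3(BJ)/def2-SVP, the barrier counted from the minimum at the reactant end of the path; 0.5 kcal/mol or less counts as about the same. The calculation gives this step a barrier of 34.5 kcal/mol in the gas phase. The nitrogen-bearing ring stays bonded to C7 in reactant and product alike. Acetonitrile raises the barrier by 1.8 kcal/mol in the conductor-like model and raises it by 2.9 kcal/mol in SMD. The two methylene carbons keep their bonds as drawn on both sides of the arrow. Toluene raises the barrier by 1.0 kcal/mol in the conductor-like model and raises it by 2.1 kcal/mol in SMD. Acetonitrile leaves the barrier 0.8 kcal/mol above where toluene leaves it, both in the conductor-like model. Charges are IAO charges. The labelled atoms are, as drawn, the ring carbons C5, C6, C7 and C8, the ketone carbon C9 and its oxygen O2: at them C6-C9 and C8-C9 break, C6-C5 and C7-C8 rise to double bonds, C9-O2 rises to a triple bond and C5-C7 drops to a single bond. The labelled atoms bear 0.43 e less charge, whatever its sign, at the transition state than at the reactant end of the path. Take 100 steps computed alike whose labelled atoms bear over 0.10 e less charge, signs aside, at the transition state: acetonitrile in the conductor-like model lowers the barrier in 31 of them, leaves it about the same in 36 and raises it in 33; this step is among the 33 with the higher barrier; in SMD acetonitrile raises this step's barrier.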